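`[CH2:6]=[N+:8]=[N-:2].C[Si](C)(C)C[C:4]#[CH:7]>>C[Si](C)(C)C[C:4]1=[CH:7][CH2:6][N:8]=[N:2]1`

`[CH2:6]=[N+:8]=[N-:2].O=[N+]([O-])c1ccc([C:4]#[CH:7])cc1>>O=[N+]([O-])c1ccc([C:4]2=[CH:7][CH2:6][N:8]=[N:2]2)cc1`

Taken from left to right as drawn, each of the two reactions is a 1,3-dipolar cycloaddition of a diazo compound to an alkyne.

Both left-hand sides hold the same diazo compound, a chain C6, N8, N2 with a methylene carbon at C6 and double bonds from C6 to N8 and from N8 to N2; N8 bears a formal positive charge and N2 a formal negative charge. Beside it stands a terminal alkyne, whose triple bond joins C4 to C7. The right-hand side of each reaction is one molecule, with a ring of five atoms in the order C4, C7, C6, N8, N2. That ring has two bonds absent from the left-hand side, the new bonds C6-C7 and N2-C4. C6-N8 drops to a single bond, and C7-C4 drops to a double bond. The formal charges on N8 and N2 are gone. The one group that is changed sits on C4, an atom whose bonds change, on both sides of each reaction. In the (trimethylsilyl)methyl member, a methylene carbon is attached to C4, and its silicon atom stands one atom removed from C4. In the 4-nitrophenyl member, a benzene ring is attached to C4, and its nitro group stands on the ring carbon opposite the point of attachment.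

Either member's reaction energy is a difference between the separate, relaxed molecules of the two sides: right-hand side less left-hand side; reactants and products keep the structures optimised at B3LYP-D3(BJ)/def2-SVP, at whichever level their energy is computed; reaction energies are ranked with their signs, the more negative being the lower, and not ranked at 1.0 kcal/mol or less apart; what is compared throughout is the electronic reaction energy in the gas phase.

For the reaction energy at B3LYP-D3(BJ)/def2-SVP the calculation returns -55.3 kcal/mol for the (trimethylsilyl)methyl member and -56.4 kcal/mol for the 4-nitrophenyl member, so that the 4-nitrophenyl member lies 1.1 kcal/mol lower.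

At ωB97M-V/def2-TZVP, -56.8 kcal/mol is computed as the reaction energy of the (trimethylsilyl)methyl member, -58.1 kcal/mol as that of the 4-nitrophenyl member: the 4-nitrophenyl member is lower in reaction energy by 1.3 kcal/mol.

On paper, the 4-nitrophenyl member's reaction forwards and the (trimethylsilyl)methyl member's backwards add up to an exchange, whose energy is the 4-nitrophenyl member's reaction energy less the (trimethylsilyl)methyl member's.

The (trimethylsilyl)methyl member's reaction energy shifts by -1.5 kcal/mol between B3LYP-D3(BJ)/def2-SVP and ωB97M-V/def2-TZVP; the 4-nitrophenyl member's shifts by -1.7 kcal/mol; with its sign, the difference is -1.1 kcal/mol before and -1.3 kcal/mol after the change, 0.2 kcal/mol apart.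

For 566 counted pairs from 491 reactions of the class, a pair's difference changes by a median of 0.5 kcal/mol, against 2.5 kcal/mol for a reaction energy alone, both as sizes; in eight pairs out of ten the change is 1.4 kcal/mol or less; ranking is possible at B3LYP-D3(BJ)/def2-SVP for 448 pairs: at ωB97M-V/def2-TZVP the ranking comes out the same in 405, opposite in 11, too close to call in 32; this pair was itself counted for the class.

For a pair of the class that was not counted, carry the difference at B3LYP-D3(BJ)/def2-SVP over unchanged; eight times out of ten the difference at ωB97M-V/def2-TZVP lies within 1.4 kcal/mol of that; the ranking is kept in 405 of 448 ranked pairs; for a single reaction energy the median shift is 2.5 kcal/mol: at least twice a difference's 0.5 kcal/mol; what is measured is the change of level, not the error of either level.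

The rule, applied to this pair, misses by 0.2 kcal/mol, within the 1.4 kcal/mol allowed; and the 4-nitrophenyl member keeps the lower reaction energy from B3LYP-D3(BJ)/def2-SVP to ωB97M-V/def2-TZVP.

How often such an estimate holds was counted on some computed cases of the class; for further cases it may hold less often.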